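`c1ccc(C[C@H:5]2[CH:2]=[CH:4][CH2:3]2)cc1>>c1ccc(C/[CH:5]=[CH:2]/[CH:4]=[CH2:3])cc1`

`FC(F)(F)c1ccc([C@@H:5]2[CH:2]=[CH:4][CH2:3]2)cc1>>FC(F)(F)c1ccc(/[CH:5]=[CH:2]/[CH:4]=[CH2:3])cc1`

The two reactions shown share their class: either one, taken from left to right as drawn, is an electrocyclic ring opening of a cyclobutene.

Only one thing differs between the two structures: the group on C5. The benzyl member has a methylene on C5, and that methylene carries a plain phenyl ring. The 4-(trifluoromethyl)phenyl member has a benzene ring bonded directly to C5, with the trifluoromethyl group on the ring carbon opposite that bond. The left-hand side of each reaction is a cyclobutene, a ring of four carbons with one double bond and this one substituent. In that ring, C5 is bonded to C2 and to C3, C2 is double-bonded to C4, and C4 is bonded to C3, the ring's methylene. The right-hand side of each reaction is an open-chain diene, its carbons in the order C5, C2, C4, C3, with C3 as the methylene end. For both members, C5-C3 breaks. C5-C2 rises to a double bond, C4-C3 rises to a double bond, and C2-C4 drops to a single bond. On both sides of each reaction the changed group stands on C5, an atom whose bonds change; on the right-hand side C5 is an end of the double bond to C2.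

The four reaction energies are electronic energies, computed at B3LYP-D3(BJ)/def2-SVP; the four numbers rest on the structures optimised in the gas phase; both reaction energies are defined alike: the difference between the reactant and the product, each at its lowest located minimum, with the left-hand side subtracted; lower means further towards the negative; at 1.0 kcal/mol or less apart, two reaction energies are too close to call.

In the gas phase the benzyl member shows a reaction energy of -12.9 kcal/mol, the 4-(trifluoromethyl)phenyl member one of -16.8 kcal/mol: a difference of 3.9 kcal/mol, and the 4-(trifluoromethyl)phenyl member lies lower.

In a conductor-like polarizable continuum model of acetonitrile the reaction energy of the benzyl member is -13.7 kcal/mol and that of the 4-(trifluoromethyl)phenyl member -17.8 kcal/mol, so that the 4-(trifluoromethyl)phenyl member lies 4.1 kcal/mol lower.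

Subtracting the benzyl member's reaction energy from the 4-(trifluoromethyl)phenyl member's gives the energy of a formal exchange: the 4-(trifluoromethyl)phenyl member's reaction forwards, the benzyl member's backwards.

As the medium changes, the benzyl member's reaction energy shifts by -0.8 kcal/mol, the 4-(trifluoromethyl)phenyl member's by -1.0 kcal/mol; the difference between the two changes by 0.2 kcal/mol, from -3.9 kcal/mol to -4.1 kcal/mol.

For 177 counted pairs from 120 reactions of the class, this change of medium shifts a reaction energy by 0.6 kcal/mol and the difference within a pair by 0.3 kcal/mol, median sizes; in eight pairs out of ten the difference changes by at most 0.7 kcal/mol; for the 114 pairs that can be ranked in the gas phase, the ranking in the conductor-like model of acetonitrile is the same in 107, reversed in none and too close to call in 7; this pair was itself counted for the class.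

If a pair is a new one of this class, the difference in the gas phase serves as the estimate in the conductor-like model of acetonitrile, to within 0.7 kcal/mol eight times out of ten; of the 114 ranked pairs the ranking survives in 107; a difference changes by 0.3 kcal/mol in the median, a reaction energy on its own shifts by 0.6 kcal/mol: at least twice as much; agreement between the two settings is counted; the accuracy of the continuum model is a separate matter.

Carried over unchanged, this pair's difference would be off by 0.2 kcal/mol, within the 0.7 kcal/mol allowed; the ranking is the same both times: the 4-(trifluoromethyl)phenyl member lies lower in the gas phase and in the conductor-like model of acetonitrile.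

How often such an estimate holds was counted on some computed cases of the class; for further cases it may hold less often.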